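In `C[S:8](C)=O.CC(C)[C:4](=[O:1])[O:5][OH:3]>>C[S:8](C)(=O)=[O:3].CC(C)[C:4]([OH:1])=[O:5]`, the sulfur S8 carries two methyl groups and one doubly bonded oxygen, and it has no other neighbour. In the other partner, the carbon C4 carries an isopropyl group, the doubly bonded oxygen O1 and the singly bonded oxygen O5. O5 is joined onward to O3, and O3 carries the hydrogen H3, so a chain of C4, O5, O3 and H3 runs out from the isopropyl group. The central carbon of that isopropyl group bears one hydrogen and two methyl groups. Neither reactant contains a ring, and neither has a formal charge as drawn.

As drawn, from left to right, this step is an oxidation of a sulfoxide to a sulfone by a peracid.

Which bonds must form and which must break? Two bonds form and two break, in the same step as drawn. S8-O3 forms, and this gives the sulfur a second oxygen. H3-O1 forms, and this puts the hydrogen on the oxygen that stood as the carbonyl oxygen of the peracid. O3-H3 breaks. O3-O5, the peroxide link, breaks as well.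

What becomes of the atoms around C4? The carbon keeps its isopropyl group and both of its oxygens, O1 and O5, but the two oxygens exchange their roles. C4-O1 drops to a single bond, and O1 now bears the former H3. O5-C4 rises to a double bond, and O5 has no further neighbour.

What becomes of the atoms around S8? O3 ends on the sulfur as a doubly bonded oxygen, beside the oxygen that S8 already carried. The two methyl groups stay in place, and the sulfur now has four neighbours: two methyl carbons and two oxygens. That is the sulfone `CS(C)(=O)=O`. The peracid leaves as the carboxylic acid `CC(C)[C:4](=[O:5])[OH:1]`, with the isopropyl group still on C4.

What has moved between the two sides? One oxygen atom, O3, has passed from O5 to S8, and one hydrogen atom, H3, has passed from O3 to O1. The methyl groups, the isopropyl group and the original sulfur oxygen show no drawn change.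

How far have S8-O3, H3-O1, O3-H3 and O3-O5 come at the saddle point of this step?

Energies are electronic, at B3LYP-D3(BJ)/def2-SVP in the gas phase, counted from the complex of the two partners; how far a bond has come means the share made of its change in Wiberg bond order between the path's two ends. The barrier comes to 13.4 kcal/mol, the reaction energy to -66.1 kcal/mol. At the saddle point S8-O3 measures 2.09 Å (bond order 0.35), H3-O1 measures 1.65 Å (bond order 0.15), O3-H3 measures 1.01 Å (bond order 0.71) and O3-O5 measures 1.82 Å (bond order 0.49).

The 47 steps of its class, computed alike, have a median of 24% for how far the four forming and breaking bonds have come at the saddle point, and eight of ten lie between 21% and 26%; here it is 25% on the mean: this step lies at the upper edge of that span, within a point of its end. These steps split at their median reaction energy, -64.1 kcal/mol: the more downhill half has its saddle points at a median of 23%, the other half at 25%: 2 points apart, the more downhill half the less far along, but step by step the tie is weak (a correlation of +0.46 between reaction energy and progress; under +0.50): in this class the two halves do not part clearly; this step is of the more downhill half. Three classes, computed alike and ordered by their median reaction energies, each with that median and, behind it, the median of how far the bonds have come at its saddle points: this step's own class, 47 steps: -64.1 kcal/mol, 24%; 32 steps of the kind a 1,3-dipolar cycloaddition of a nitrone to a thiocarbonyl group: -15.2 kcal/mol, 34%; 38 steps of the kind a [2,3] rearrangement of an allyl sulfinate to an allyl sulfone: +3.2 kcal/mol, 46%. Eight of ten or more of the steps of this step's class keep within 3 points of its median; allow for as much on a next step of the class. The def2-SVP basis is too small for the bonds of oxidised sulfur. With the geometries unchanged, a better level, ωB97M-V/def2-TZVP, gives this step a reaction energy of -80.2 kcal/mol. At ωB97M-V/def2-TZVP the median reaction energy for this step's class would be about -78 kcal/mol in place of -64.1 kcal/mol. At ωB97M-V/def2-TZVP the median reaction energy for the [2,3] rearrangement of an allyl sulfinate to an allyl sulfone would be about -11 kcal/mol in place of +3.2 kcal/mol, so over half of the steps counted for it are downhill, not uphill.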